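The forecaster could see the structures, the bonds that change, the level and the medium. It could see no number from the calculation. I stand where it stood and read the drawing.

The step is `[N+](=O)([O-])c1ccc(-c2nc3n(cc(Br)cc3)c2NC2CCCC2)c[c:9]1[O-:3].C=C[CH2:4][Br:8]>>C1C(CCC1)Nc1c(nc2ccc(cn21)Br)-c1c[c:9](c(cc1)[N+](=O)[O-])[O:3][CH2:4]C=C.[Br-:8]`

In kind, the step is an SN2 attack on an alkyl halide by an aryloxide.

O3 carries the formal negative charge and sits on C9 of the benzene ring. The nitro group stands on the ring carbon next to C9. C4 is the methylene carbon of the allyl bromide. It carries Br8 and sits next to the vinyl group. One bond forms, O3-C4. One bond breaks, C4-Br8. I commit to that much and turn to the forecast.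

The forecaster pictured O3 attacking C4 from the back. It reasoned that the nitro group and the large ring framework draw charge away from O3. The forecaster judged O3 a weak nucleophile. It thought that the vinyl group and the good leaving group would lower the barrier. The forecaster argued that the attraction within the bound pair would raise it. It also reasoned that the spread-out charge would cost energy when committed to the new bond. The forecaster concluded that the barrier would stand above that of a localised oxyanion and below those of neutral substitutions. For the geometry, it expected a fairly central transition state. The forecaster assumed that O3 must come close to C4 to gain enough bonding. It expected C4-Br8 to be clearly stretched there.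

Now I turn to the calculation.

The origin of both geometries and energies is a neural network potential, OrbMol v2.

The measure is gas-phase electronic energy, from the complex of the two partners, except where stated.

The height comes before anything else. This step has a barrier that comes to 17.3 kcal/mol. The barrier belongs to one initial conformer.

The blind forecast of 15.0 kcal/mol for the barrier proved 2.3 kcal/mol too low.

Next I want the bonding at the transition state. Wiberg bond orders and charges were computed with GFN2-xTB. I read O3-C4 with a bond order of 0.24 in the transition state and C4-Br8 with a bond order of 0.53. Next I look at C9-O3, which shows C9-O3 with a bond order of 1.42.

What about the charge on each side? The substrate has given up charge at the transition state, and the allyl bromide has taken up charge at the transition state.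

Now the lengths, and I take the breaking bond to begin. I note a C4-Br8 separation of 1.98 Å at the reactant end of the path. Next comes C4-Br8 at 2.40 Å at the transition state.

The forecast of 2.39 Å for C4-Br8 proved 0.01 Å too short.

That leaves the forming bond. I note O3-C4 of length 1.43 Å at the end of the path. Against that stands O3-C4 at 2.14 Å at the saddle point.

The forecast of 2.00 Å for O3-C4 proved 0.14 Å too short. The potential aims to copy ωB97M-V with def2-TZVPD.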